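`[H]/[O+:5]=[C-:2]/[CH:4](C)[CH:9](N)N=C`

The bonds at stake are C9-C2 and C9-C4 in `[H]/[O+:5]=[C-:2]/[CH:4](C)[CH:9](N)N=C>>C=N[CH:9](N)/[C:2]([OH:5])=[CH:4]\C`. What changes in this step is this: a carbon-carbon bond forms, a carbon-carbon bond breaks, a carbon-carbon single bond becomes a double bond and a carbon-oxygen double bond becomes a single bond; the class of this step holds steps that start from one molecule, taken from a public data set and computed anew, that share one pattern of such changes with it. The class takes in which changing bonds share an atom and leaves out all else in a structure; in size the members go up to 10 non-hydrogen atoms. The reactant is an open chain. At one end stands O5, which carries a hydrogen and a formal positive charge and is double-bonded to C2. C2 bears a formal negative charge and no hydrogen, and its other neighbour is C4. C4 carries one hydrogen and a methyl group, and it is joined to C9. C9 bears one hydrogen, an amino group and an imine nitrogen, whose double bond runs to a methylene end. In this step C9 exchanges its carbon partner: C9-C4 breaks and C9-C2 forms. C2-O5 drops to a single bond, and C2-C4 rises to a double bond. At the saddle point C2, C4 and C9 make up a ring of three atoms, and O5 lies outside it. The product is a neutral enol: C2 now bears a hydroxyl group and C9, and its new double bond to C4 has the methyl group on the same side as C9. Geometries from B3LYP-D3(BJ)/def2-SVP; on them electronic energies in the gas phase, barriers from the minimum at the reactant end of the path. From B3LYP/def2-SVP to B3LYP-D3(BJ)/def2-SVP this step's barrier goes from 32.4 kcal/mol to 32.3 kcal/mol: by -0.1 kcal/mol. Eight of ten of the 62 steps of its class computed alike show a move between -0.1 kcal/mol and +0.5 kcal/mol, with a median of +0.1 kcal/mol: this step lies at the lower edge of that span. A small median move, +0.1 kcal/mol: the allowance is what to mind; the barrier at B3LYP-D3(BJ)/def2-SVP of a next step computed alike is estimated by its barrier at B3LYP/def2-SVP with the class's median added, give or take 0.4 kcal/mol: it held in eight of ten or more of these steps. 0.1 kcal/mol is this step's miss with nothing added, 0.2 kcal/mol its miss with the median added (32.4 kcal/mol gives 32.5 kcal/mol, against 32.3 kcal/mol at B3LYP-D3(BJ)/def2-SVP); the second is within the allowance; here the barrier at B3LYP/def2-SVP taken as it is lies nearer than the sum. This step is one of the 62 steps counted.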